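I begin with what the forecaster could see. It had the two drawn structures, the list of bonds that change, the method and the medium. It had no number from the calculation. I put myself in the same seat and read the drawing.

The reactant is `C[C:2]1(C)O[C:3](N)=[N:5][C:6]1=O`. It is a ring of five atoms. C2 carries two methyl groups and the ring oxygen. C3 carries the amino group and the same oxygen. N5 sits between C3 and C6, and C6 is a carbonyl carbon. The product is `C[C:2]1(C)O[C:3]1(N)[N:5]=[C:6]=O`. Here C2, the oxygen and C3 make a ring of three atoms, and the isocyanate group hangs from C3 through N5. I commit to the bond list. C2-C3 forms. C2-C6 breaks. C3-N5 drops to a single bond. C6-N5 rises to a double bond. The reacting atoms C2, C3, N5 and C6 form a ring of four atoms at the transition state.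

Now the reasoning of the forecaster. The forecaster reasoned that the reactant would give up a conjugated system joining the amidine part and the carbonyl group. It reasoned that the small ring of the product should be costly, and that the amino and isocyanate groups on one carbon would give back little. The forecaster thought that the full substitution at the migrating carbon would ease its departure somewhat. It expected the bridging oxygen to keep that carbon near its destination. It expected the electronic cost to remain all the same. The forecaster concluded that the barrier should be high and that the step should cost energy. The forecaster inferred that the transition state would be late, with the breaking bond expected to be stretched a good deal and the forming bond expected to be close to its final length.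

The saddle point and the energies are the RGD1 data set's: electronic energies at B3LYP-D3/TZVP in the gas phase, each side as the set optimised it. The set assigned the saddle point to this reaction with a trained classifier and reports no path followed from it at a DFT level. Bond orders (Wiberg, IAO basis) and IAO charges are ours, at B3LYP-D3(BJ)/def2-SVP on the set's geometries.

I take the geometry next. The forming bond appears as C2-C3 measuring 1.87 Å at the transition state. For that distance, the forecast of 1.90 Å for C2-C3 is 0.03 Å longer than the calculated value and counts as a hit. The breaking bond appears as C2-C6 measuring 2.25 Å. The forecast of 2.10 Å for C2-C6 is 0.15 Å shorter than the calculated value and counts as a hit.

Now the energies. For the step as a whole the calculation has a reaction energy that comes to 34.6 kcal/mol. The way back has a reverse barrier of 40.9 kcal/mol above the product. The forward climb comes out as a barrier of 75.5 kcal/mol above the reactant. On this height, the blind forecast of 55.0 kcal/mol for the barrier lies 20.5 kcal/mol under the calculated value.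

How far has each bond come at the saddle point? The bond orders show C2-C3 with a bond order of 0.39 at the transition state and C2-C6 with a bond order of 0.23. In shares of change, C2-C3 stands at 44% of its change in bond order, and C2-C6 stands at 74% of its change in bond order. The two forming and breaking bonds have made 59% of their change in bond order on average. As to where the saddle point stands between the two sides, the blind forecast that the transition state would be late does not hold: the transition state is central.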